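What the forecaster could see: the two structures, the bonds that change, the level, the medium and the questions asked. What it could not see: a single number from the calculation. So these notes start where it started, with the drawing.

The reaction as drawn is `COC/[N:2]=[C:4](\C)[N:3](C)[C:1](C)=O>>COC[N:2](/[C:4](C)=[N:3]/C)[C:1](C)=O`.

As drawn, from left to right, this step is a 1,3-shift of an acyl group between the two nitrogens of an amidine.

Atom by atom. On the left, C1 is the carbonyl carbon of an acetyl group and is bonded to N3. N3 also carries a methyl group and is bonded to C4. C4 carries a methyl group of its own and is doubly bonded to N2, and N2 carries the methoxymethyl group. On the right, the acetyl group sits on N2, which now holds the methoxymethyl group, the acetyl group and C4. N3 keeps its methyl group and is doubly bonded to C4. So C1-N2 forms and C1-N3 breaks in the same step. N3-C4 rises to a double bond and C4-N2 drops to a single bond.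

The forecaster pictured the lone pair of N2 attacking C1 as the N3 lone pair pulled back into conjugation with C4. The forecaster reasoned that the carbonyl oxygen would take up the passing negative charge. The acetyl group would have to twist out of conjugation with N3 before it could conjugate with N2, and that twist should make the climb costly. The forecaster argued that a nucleophilic N2 and an electrophilic acyl group would keep the cost within reach. The forecaster judged that these two pulls would settle the barrier at a definite figure.

The forecaster reasoned that the methoxymethyl group would be slightly electron-withdrawing by induction. That should make N2 a marginally weaker nucleophile and the product amide marginally less stabilized. The step should therefore be nearly thermoneutral. The forecaster concluded that the transition state should lie close to the middle of the path. There C1-N2 should be a little longer than C1-N3. Both were expected to fall in the range of partial bonds to a carbonyl carbon.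

Now the calculation. The saddle point shows a single imaginary frequency of 246i cm-1. Of the stretching of the two forming and breaking bonds in the imaginary mode, C1-N2 makes up 58%.

How long are the two partial bonds? For scale, the ends of the path have C1-N3 measuring 1.41 Å at the reactant end of the path and C1-N2 measuring 1.41 Å at the product end of the path. The forming bond comes out with C1-N2 measuring 1.74 Å at the transition state. The forecast of 1.92 Å for C1-N2 came out 0.18 Å too long. The breaking bond comes out with C1-N3 measuring 1.67 Å. The forecast of 1.84 Å for C1-N3 came out 0.17 Å too long. Side by side, C1-N2 at the transition state, 1.74 Å, is longer than C1-N3, 1.67 Å.

Next, bond orders. Bond orders are Wiberg bond orders in the IAO basis and charges are IAO charges, at B3LYP-D3(BJ)/def2-SVP. The two bonds to C1 stand at a C1-N2 bond order of 0.57 at the transition state and a C1-N3 bond order of 0.63. Inside the amidine, the optimised structure has an N3-C4 bond order of 1.45 and a C4-N2 bond order of 1.37. C1-N2 has covered 51% of the way to its product bond order. C1-N3 has covered 43% of the way to its product bond order. On average the two forming and breaking bonds stand at 47% of their change in bond order, with a synchronicity of 0.92 at the transition state. On where the transition state sits along the path, the blind forecast that the transition state would be central holds: the transition state is central.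

Now the charges, read from the reactant end to the transition state. The acyl carbon has C1 with a charge of 0.43 e at the reactant end of the path and C1 with a charge of 0.45 e at the transition state. The receiving nitrogen has N2 with a charge of -0.37 e at the reactant end of the path and N2 with a charge of -0.29 e at the transition state. The departing nitrogen has N3 with a charge of -0.17 e at the reactant end of the path and N3 with a charge of -0.20 e at the transition state.

That leaves the energies. Energies are given in free energy (low modes after Grimme, 1 atm) at M06-2X/def2-TZVP//B3LYP-D3(BJ)/def2-SVP in the gas phase, unless something else is named, and a barrier is counted from the minimum at the reactant end of the path. Across the whole step the calculation has a -1.9 kcal/mol reaction energy in free energy (low modes after Grimme, 1 atm) between the minima at the two ends of the path at M06-2X/def2-TZVP//B3LYP-D3(BJ)/def2-SVP in the gas phase. Two continuum models give a check on the medium. Going from the gas phase to a conductor-like polarizable continuum model of acetonitrile at B3LYP-D3(BJ)/def2-SVP, in electronic energy, lowers the barrier, counted from the reactant at its lowest located minimum, by 1.6 kcal/mol. Going from the gas phase to the SMD (solvation model based on density) continuum model of acetonitrile at B3LYP-D3(BJ)/def2-SVP, in electronic energy, moves the barrier, counted from the reactant at its lowest located minimum, by 1.0 kcal/mol, which counts as about the same.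

For the height of the barrier itself, with the saddle point and the minima on both sides kept as optimised at B3LYP-D3(BJ)/def2-SVP, the barrier in free energy (low modes after Grimme, 1 atm) above the minimum at the reactant end of the path in the gas phase comes to 24.1 kcal/mol at B3LYP-D3(BJ)/def2-SVP, 21.8 kcal/mol at PBE0-D3(BJ)/def2-SVP, 23.0 kcal/mol at PBE0-D3(BJ)/def2-TZVP, 25.9 kcal/mol at ωB97M-V/def2-TZVP and 27.9 kcal/mol at M06-2X/def2-TZVP. The blind forecast of 29.0 kcal/mol for the barrier in free energy (low modes after Grimme, 1 atm) above the minimum at the reactant end of the path at M06-2X/def2-TZVP//B3LYP-D3(BJ)/def2-SVP in the gas phase came out 1.1 kcal/mol too high, which counts as a hit.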